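What happens to the atoms in this step, and how far apart do its two barrier figures stand?

Start with the ring of six reacting atoms in which the bonds change at the saddle point, and with the reaction as drawn: `CC(O)[C:2](O[CH2:8][CH2:5][OH:6])=[O:4]>>CC(O)[C:2]1([OH:4])O[CH2:8]1.[O:6]=[CH2:5]`. In this step, as in every member of its class, a carbon-carbon bond forms, a hydrogen-oxygen bond forms, a carbon-carbon bond breaks, a hydrogen-oxygen bond breaks, a carbon-oxygen single bond becomes a double bond and a carbon-oxygen double bond becomes a single bond; the members are steps that start from one molecule, all from two public data sets and recomputed here. For the class it counts which bonds change and which of them share an atom, nothing else in the molecule; no member has more than 10 non-hydrogen atoms.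

The starting molecule is a single ester, made from lactic acid and ethylene glycol, with one hydroxyl group of the glycol part left free. Its carbonyl carbon C2 carries the doubly bonded oxygen O4, the ester oxygen, and a carbon that bears a methyl group and a hydroxyl group. The ester oxygen is bonded to the methylene carbon C8, and C8 is joined to a second methylene carbon, C5. C5 bears the free hydroxyl group, made up of O6 and its hydrogen H6.

The C8-C5 bond breaks and the new C8-C2 bond forms. The O6-H6 bond breaks and the new O4-H6 bond forms. C5-O6 rises to a double bond, and C2-O4 drops to a single bond.

Two molecules result. One is formaldehyde, made of C5 and O6. The other holds a new three-membered ring of C2, C8 and the former ester oxygen, and C2 now bears a hydroxyl group through O4.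

The two barriers are taken from the minimum at the reactant end of the path; one level serves throughout, B3LYP-D3(BJ)/def2-SVP in the gas phase, for geometries and harmonic frequencies too; in this class one molecule passes through the saddle point. Vibrations keep half a quantum each even at absolute zero: the zero-point energy; its change on the way to the saddle point goes into the barrier. This step's barrier goes from 75.4 kcal/mol in electronic energy to 70.6 kcal/mol with zero-point energy: by -4.8 kcal/mol. 162 steps counted for the class: a median correction of -3.3 kcal/mol, four in five between -4.6 kcal/mol and -2.2 kcal/mol; this step's correction lies under that range. With 3.3 kcal/mol taken off, the electronic barrier met the barrier with zero-point energy within 1.3 kcal/mol in at least four of five counted steps; the same serves for a further step of the class. On this step the rule predicts 72.1 kcal/mol, the calculation finds 70.6 kcal/mol, 1.5 kcal/mol away, outside the margin.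

How often such an estimate holds was counted on some computed cases of the class; for further cases it may hold less often.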